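The reactant `C[C:4]([NH2:2])(O)/[N:1]=[CH:7]\N` holds one saturated carbon, C4, that bears four different groups: a methyl group, a hydroxyl group, the amino nitrogen N2 and the imine nitrogen N1. N1 is doubly bonded to C7, and C7 in turn bears a hydrogen and an amino group of its own. In the product `C/[C:4](O)=[N:1]/[CH:7](N)[NH2:2]` the amino nitrogen N2 sits on C7, and the double bond stands on the other side of N1. Four bonds are involved. N2-C7 forms. C4-N2 breaks. C7-N1 drops to a single bond. C4-N1 rises to a double bond. The four reacting atoms C4, N1, C7 and N2 make up a four-membered ring at the transition state.

What would one expect from the drawn structures alone? The forecaster reasoned that the hydroxyl oxygen could donate into C4 while the bond to N2 stretches, and that this should support cationic character on C4 and help that bond to break. It reasoned that the amino group already on C7 should make C7 a weaker electrophile. The forecaster concluded that the breaking of C4-N2 should be further advanced at the transition state than the forming of N2-C7. Both distances were expected to be stretched, with the breaking bond guessed to be slightly the longer of the two. For the barrier, the forecaster argued that the small ring should give poor overlap between the lone pair on N2 and C7, and that the lone pair should nevertheless lend the step nucleophilic character and keep the cost down.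

The geometry of the saddle point comes next. In the calculation, N2-C7 at the transition state, 1.70 Å, is shorter than C4-N2, 1.78 Å. On the forming bond, the blind forecast of 1.94 Å for N2-C7 at the transition state came out 0.24 Å too long. On the breaking bond, the forecast of 2.02 Å for C4-N2 came out 0.24 Å too long.

Lengths of two different bonds say nothing directly about how much of each bond is there, and bond orders are the quantity to ask for. For what follows, the charges are IAO charges and the bond orders are of Wiberg's kind, in the IAO basis, at B3LYP-D3(BJ)/def2-SVP on the data set's geometries. The calculation gives an N2-C7 bond order of 0.71 at the transition state and a C4-N2 bond order of 0.59. On how far each has come: N2-C7 has made 72% of its change in bond order, and C4-N2 has made 41% of its change in bond order. On the comparison of the two: the blind forecast that C4-N2 would be further along than N2-C7 at the transition state does not hold: at the transition state, N2-C7 is further along than C4-N2. The two bonds from N1 are described by a C7-N1 bond order of 1.09 at the transition state and a C4-N1 bond order of 1.31. Whether C4 carries positive charge can be asked of the charges: the calculation gives C4 with a charge of 0.45 e and N2 with a charge of -0.46 e. As to where the saddle point stands between the two sides, the two forming and breaking bonds have made 56% of their change in bond order on average, and this is a central transition state.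

Only now the energies. By convention, barriers are counted from the reactant as the data set optimised it on its own; unless something else is named they are given in electronic energy, in the gas phase, at B3LYP-D3/TZVP. The energies are the RGD1 data set's own, at B3LYP-D3/TZVP; the set assigned the saddle point to this reaction with a trained classifier and reports no path followed from it at a DFT level; bond orders and charges are ours, at B3LYP-D3(BJ)/def2-SVP on the data set's geometries. The calculation gives a barrier of 60.1 kcal/mol in electronic energy at B3LYP-D3/TZVP in the gas phase (above the reactant as the data set optimised it on its own). On this quantity, the blind forecast of 33.0 kcal/mol for the barrier in electronic energy at B3LYP-D3/TZVP in the gas phase (above the reactant as the data set optimised it on its own) came out 27.1 kcal/mol too low. The two sides are compared by a reaction energy of 3.9 kcal/mol in electronic energy at B3LYP-D3/TZVP in the gas phase (between the molecules of the two sides, each as the data set optimised it on its own). For the back reaction the calculation gives a 56.2 kcal/mol reverse barrier in electronic energy at B3LYP-D3/TZVP in the gas phase (above the product as the data set optimised it on its own).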